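Let us put the step on the board: `CC/[CH:5]=[CH:2]/[C:1](C)=[CH2:7].O=C[CH:3]=[CH2:9]>>CC[C@H:5]1[CH:2]=[C:1](C)[CH2:7][C@@H:3](C=O)[CH2:9]1`. We begin with what sits on the reacting atoms. C5 carries an ethyl group, and C7 at the other end of that chain is a plain methylene end. C1, next to C7, carries a methyl group, while its neighbour C2 carries only hydrogen. On the other molecule, C3 carries the formyl group and C9 is a methylene end.

The step drawn here, read from left to right, is a Diels-Alder reaction.

Reading the drawing, C7-C3 forms and C5-C9 forms. A six-membered ring closes, and the ethyl group and the formyl group end up on ring carbons with C9 between them. The drawn double bonds C7-C1, C2-C5 and C3-C9 drop to single bonds, and C1-C2 rises to a double bond, with the methyl group on it. The saddle point we take up today is endo, with the formyl group s-cis to the C3-C9 double bond.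

Now, when we say "the barrier" of this saddle point, which number do we mean? How high does it stand in one stated setting? How far does that height move when we keep the structures and change the level? And where does the step end?

We fix the setting now. The setting, unless another is named: electronic energy, ωB97M-V/def2-TZVP//B3LYP-D3(BJ)/def2-SVP, the gas phase, with a barrier measured from the separated molecules.

For this saddle point, the calculation gives a barrier of 16.4 kcal/mol above the separated molecules, in electronic energy at ωB97M-V/def2-TZVP//B3LYP-D3(BJ)/def2-SVP in the gas phase.

Next we hold the geometries still and let the level vary. Keeping the structures of the saddle point and of the minima on both sides as B3LYP-D3(BJ)/def2-SVP gave them, the barrier in electronic energy above the separated molecules in the gas phase is 9.1 kcal/mol at B3LYP-D3(BJ)/def2-SVP, 8.8 kcal/mol at B3LYP-D3(BJ)/6-31G(d), 11.8 kcal/mol at M06-2X/6-31G(d), 7.2 kcal/mol at PBE0-D3(BJ)/def2-SVP and 16.4 kcal/mol at ωB97M-V/def2-TZVP.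

We can set each of these beside the level that produced the geometries, taking them one at a time. To begin with, set against B3LYP-D3(BJ)/def2-SVP, B3LYP-D3(BJ)/6-31G(d)//B3LYP-D3(BJ)/def2-SVP moves the barrier, counted from the separated molecules, by 0.3 kcal/mol: the two values count as about the same; both barriers are in electronic energy in the gas phase.

Moving on to the next level on the board, set against B3LYP-D3(BJ)/def2-SVP, M06-2X/6-31G(d)//B3LYP-D3(BJ)/def2-SVP raises the barrier, counted from the separated molecules, by 2.7 kcal/mol; both barriers are in electronic energy in the gas phase.

The remaining comparison is this one: set against B3LYP-D3(BJ)/def2-SVP, PBE0-D3(BJ)/def2-SVP//B3LYP-D3(BJ)/def2-SVP lowers the barrier, counted from the separated molecules, by 1.9 kcal/mol; both barriers are in electronic energy in the gas phase.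

That leaves the far end of the path, the ring itself. The step has a -36.5 kcal/mol reaction energy between the minima at the two ends of the path, in electronic energy at B3LYP-D3(BJ)/def2-SVP in the gas phase.

The step also has a -39.7 kcal/mol reaction energy between the minima at the two ends of the path, in electronic energy at ωB97M-V/def2-TZVP//B3LYP-D3(BJ)/def2-SVP in the gas phase.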